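For the step `COC(=O)C[C:7]#[N+:5][S-:2].CS/[CH:6]=[CH:1]/C>>COC(=O)C[C:7]1=[N:5][S:2][C@@H:6](SC)[C@@H:1]1C`, the question is which bonds have to be made and broken, and what barrier the step has in two kinds of calculation.

As drawn, from left to right, this step is a 1,3-dipolar cycloaddition of a nitrile sulfide to an alkene.

The bonds to make are C7-C1 and S2-C6. No bond breaks outright: C7-N5 drops to a double bond, and C1-C6 drops to a single bond.

One molecule, `COC(=O)C[C:7]#[N+:5][S-:2]`, is the nitrile sulfide. Its reacting chain runs C7, N5, S2: C7 is triple-bonded to N5, N5 carries a formal positive charge, and S2, at the end of the chain, carries a formal negative charge and bears nothing else. Beyond the chain, C7 bears a methylene group, and that methylene carries a methyl ester.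

The other molecule, `C/[CH:1]=[CH:6]/SC`, is the alkene. C6 bears one hydrogen and a methylthio group, C1 bears one hydrogen and a methyl group, and the methylthio and methyl groups stand trans across the double bond as drawn.

The two ends of the chain meet the two alkene carbons in one definite pairing: C7 bonds to C1, the carbon with the methyl group, and S2 bonds to C6, the carbon with the methylthio group. The ester group and the sulfur of the methylthio group take part in none of these bond changes.

The new ring in `COC(=O)C[C:7]1=[N:5][S:2][C@@H:6](SC)[C@@H:1]1C` has five members, C7, N5, S2, C6 and C1, with a carbon-nitrogen double bond in it and with N5 and S2 now neutral. C7 still bears the methylene with the ester, C6 the methylthio group and C1 the methyl group, and C6 and C1 are now stereocentres, each drawn with a defined configuration.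

Gas phase, electronic energies, barriers from the complex of the two partners; the geometries come from B3LYP-D3(BJ)/def2-SVP. At B3LYP-D3(BJ)/def2-SVP the saddle point lies 0.3 kcal/mol below the separated molecules and above the complex to which they first bind, 13.7 kcal/mol below them: the barriers here count from that complex. The depth of the complex is no sharp number here: in a double-zeta basis close partners borrow each other's basis functions, and that lowers both the complex and the transition state by a few kcal/mol against the separated molecules. This step's barrier is 13.4 kcal/mol at B3LYP-D3(BJ)/def2-SVP and 13.4 kcal/mol at B3LYP-D3(BJ)/def2-TZVP: it moves by 0.0 kcal/mol. In its class, 667 steps computed alike, the same change comes to +0.7 kcal/mol in the median and to between +0.1 kcal/mol and +1.1 kcal/mol in eight of ten: this step lies under the lower end of that span. For a next step of this class computed alike: add the class's median to the barrier at B3LYP-D3(BJ)/def2-SVP and allow for 0.6 kcal/mol: in eight of ten or more of these steps the sum lay that near the barrier at B3LYP-D3(BJ)/def2-TZVP. On this step itself 13.4 kcal/mol with the median added gives 14.1 kcal/mol, 0.7 kcal/mol from the 13.4 kcal/mol at B3LYP-D3(BJ)/def2-TZVP: outside that allowance; with nothing added the two barriers lie 0.0 kcal/mol apart; this step is one of the 667 steps counted.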